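`C1CC1[C:8](=[CH2:3])[CH2:7][S:2][C:1]#[N:6]`

Two bonds come to mind straight away, N6-C3 and S2-C7, and I read them off this step: `C1CC1[C:8](=[CH2:3])[CH2:7][S:2][C:1]#[N:6]>>C1CC1[C:8]([CH2:3][N:6]=[C:1]=[S:2])=[CH2:7]`. N6-C3 forms. S2-C7 breaks.

I walk along the left side. C8 carries a three-membered carbon ring, and that ring is the same on both sides of the arrow. C8 is double-bonded to the methylene end C3 and single-bonded to the methylene C7. C7 holds S2, S2 holds C1, and C1 is triple-bonded to N6. That is a cyano group on sulfur.

Now the right side. N6 hangs on C3, and the chain N6, C1, S2 carries two double bonds and ends in sulfur. C7-C8 rises to a double bond. C8-C3 drops to a single bond. C1-S2 rises to a double bond. N6-C1 goes from triple to double. I count the atoms involved: N6, C1, S2, C7, C8, C3. The reacting atoms form a ring of six atoms at the transition state.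

The step drawn here, read from left to right, is a [3,3]-sigmatropic rearrangement of an allylic cyanate or thiocyanate to an isocyanate or isothiocyanate.

Three things are open for me. How high is the saddle point? From which point is that height counted? How far does the number move when the geometries stay and the level changes?

I fix the terms now: the level here is ωB97M-V/def2-TZVP//B3LYP-D3(BJ)/def2-SVP in the gas phase and the kind of energy electronic energy, save where another is named; a barrier is measured from the reactant at its lowest located minimum. For this saddle point the calculation finds a 27.0 kcal/mol barrier in electronic energy above the reactant at its lowest located minimum at ωB97M-V/def2-TZVP//B3LYP-D3(BJ)/def2-SVP in the gas phase.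

Next, the starting point. This is one molecule, so a single reactant makes up the whole starting side. What does the count give from the minimum at the reactant end of the path? There I get a 27.0 kcal/mol barrier in electronic energy above the minimum at the reactant end of the path at ωB97M-V/def2-TZVP//B3LYP-D3(BJ)/def2-SVP in the gas phase.

Now I keep the geometries and change the level. The barrier in electronic energy above the reactant at its lowest located minimum in the gas phase, always with the saddle point and the minima on both sides as optimised at B3LYP-D3(BJ)/def2-SVP, comes to 18.6 kcal/mol at B3LYP-D3(BJ)/def2-SVP, 17.6 kcal/mol at B3LYP-D3(BJ)/6-31G(d), 24.9 kcal/mol at M06-2X/6-31G(d), 25.9 kcal/mol at ωB97X-D/def2-SVP and 27.0 kcal/mol at ωB97M-V/def2-TZVP.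

I take the shifts against the geometry's own level one by one. Set against B3LYP-D3(BJ)/def2-SVP, B3LYP-D3(BJ)/6-31G(d)//B3LYP-D3(BJ)/def2-SVP moves the barrier, counted from the reactant at its lowest located minimum, by 1.0 kcal/mol, which counts as about the same, both in electronic energy in the gas phase. Next, set against B3LYP-D3(BJ)/def2-SVP, M06-2X/6-31G(d)//B3LYP-D3(BJ)/def2-SVP raises the barrier, counted from the reactant at its lowest located minimum, by 6.3 kcal/mol, both in electronic energy in the gas phase. Then, set against B3LYP-D3(BJ)/def2-SVP, ωB97X-D/def2-SVP//B3LYP-D3(BJ)/def2-SVP raises the barrier, counted from the reactant at its lowest located minimum, by 7.3 kcal/mol, both in electronic energy in the gas phase.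

Where does the step lead? The step has a reaction energy of -10.7 kcal/mol in electronic energy between the minima at the two ends of the path at B3LYP-D3(BJ)/def2-SVP in the gas phase. The path shows a reaction energy of -2.9 kcal/mol in electronic energy between the minima at the two ends of the path at ωB97M-V/def2-TZVP//B3LYP-D3(BJ)/def2-SVP in the gas phase.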